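In the step `F[B-:5](F)([CH2:4][CH:7]=[CH2:3])[N+:1](Cc1cccc(Cl)c1)=[CH2:6]>>F[B:5](F)[N:1](Cc1cccc(Cl)c1)[CH2:6][CH2:3][CH:7]=[CH2:4]`, two fluorine atoms and an allyl group sit on B5, and a benzyl group with chlorine at its meta position sits on N1. The allyl group runs from C4, the carbon attached to B5, through C7 to the terminal methylene C3, with its double bond between C7 and C3. N1 is joined to B5 by a single bond and to the methylene carbon C6 by a double bond. As drawn, B5 bears a negative formal charge and N1 a positive one.

The step drawn here, read from left to right, is a transfer of the allyl group from boron to the imine carbon within the adduct of an allylborane with an imine, over a ring of six, giving an aminoborane.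

Which bonds change? C4-B5 breaks and C3-C6 forms, joining the terminal methylene of the allyl group to the methylene carbon on nitrogen. C3-C7 drops to a single bond, C7-C4 rises to a double bond, and N1-C6 drops to a single bond.

What do the reacting atoms make at the saddle point? N1, C6, C3, C7, C4 and B5 form a ring of six there, in a chair.

What is new in the product `[CH2:4]=[CH:7][CH2:3][CH2:6][N:1](Cc1cccc(Cl)c1)[B:5](F)F`? The new C3-C6 bond gives N1 a four-carbon chain that ends in a terminal double bond, with C4 as its methylene end. B5 now bears two fluorines and N1 alone, and neither B5 nor N1 carries a formal charge.

Counted from the reactant at its lowest located minimum: electronic energies, gas phase, geometries from B3LYP-D3(BJ)/def2-SVP throughout.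

The barrier of this step: 7.0 kcal/mol at B3LYP/def2-SVP; 5.9 kcal/mol at B3LYP-D3(BJ)/def2-SVP; the move, -1.1 kcal/mol.

Among the 192 steps of its class computed alike the median move is -1.5 kcal/mol; between -2.7 kcal/mol and -0.6 kcal/mol lie eight of ten: this step lies inside that span.

The B3LYP-D3(BJ)/def2-SVP barrier of a next step computed alike is estimated from its B3LYP/def2-SVP barrier by adding the class's median, and 1.2 kcal/mol is the allowance: it held in eight of ten or more of these steps.

Before anything is added, this step's two barriers stand 1.1 kcal/mol apart; adding the median gives 5.5 kcal/mol and leaves 0.4 kcal/mol: within the allowance.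

This step belongs to the 192 steps counted.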